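I start with the bonds in `C[N+:5](=[CH2:3])[CH-:9]/[CH:10]=[C:6](/c1ccoc1)[CH3:2]>>C[N:5]([CH3:3])/[CH:9]=[CH:10]\[C:6](c1ccoc1)=[CH2:2]`: H2-C2 has to break and H2-C3 has to form. The step drawn here, read from left to right, is a [1,6] shift of hydrogen from a methyl group, cis to the dipole on the far carbon of the vinyl group, to the methylene end of a vinyl azomethine ylide, giving an N-methyl-1-aminodiene.

Now I read the rest off the drawing. C2 is the methyl carbon, and it sits on C6. C6 also carries the furan ring and is double-bonded to C10. C10 joins C9, the carbon with the formal negative charge. C9 sits on N5, which has the formal positive charge, a methyl group and the double bond to C3. So H2 leaves one end of this chain and lands on the other. In the product, C2-C6 and C10-C9 are double bonds, C6-C10 and N5-C3 are single bonds, and C3 is a methyl carbon on N5. The formal charges are gone.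

My first question is about distance. How far is H2 from each of its two carbons at the saddle point? On the reactant side I have an H2-C2 distance of 1.12 Å at the reactant end of the path. The optimised saddle point has lengths of 1.50 Å for H2-C3 and 1.28 Å for H2-C2 at the transition state. It also has a single imaginary frequency of 929i cm-1. On the other side I have an H2-C3 distance of 1.11 Å at the product end of the path.

Next I need a measure of progress. The charges are IAO charges and the bond orders are of Wiberg's kind, in the IAO basis, at B3LYP-D3(BJ)/def2-SVP. What are the two reacting bonds like at the saddle point? I find H2-C3 with a bond order of 0.36 at the transition state and H2-C2 with a bond order of 0.57. How far has each come? H2-C3 stands at 34% of its change in bond order, and H2-C2 stands at 36% of its change in bond order. H2-C2 and H2-C3 are about equally far along at the transition state.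

What about the chain between C2 and C3? I look at two of its bonds: C2-C6 with a bond order of 1.25 at the transition state and C10-C9 with a bond order of 1.44. I look at two others as well: C6-C10 with a bond order of 1.39 and N5-C3 with a bond order of 1.22.

Where does the saddle point lie between the two ends? On average the two forming and breaking bonds stand at 35% of their change in bond order. This is an early transition state. Along the path the bonds change in one stage.

Does the charge on the moving atom change on the way? H2 carries a charge of 0.13 e on H2 at the reactant end of the path and then a charge of 0.14 e on H2 at the transition state. I check the receiving carbon too: C3 carries a charge of -0.33 e on C3 at the reactant end of the path and then a charge of -0.30 e on C3 at the transition state.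

Now the height. The setting, unless another is named: electronic energy, ωB97M-V/def2-TZVP//B3LYP-D3(BJ)/def2-SVP, the gas phase, with a barrier measured from the minimum at the reactant end of the path. The climb comes out as a barrier of 5.7 kcal/mol above the minimum at the reactant end of the path, in electronic energy at ωB97M-V/def2-TZVP//B3LYP-D3(BJ)/def2-SVP in the gas phase.

Does a polar continuum change that picture? At B3LYP-D3(BJ)/def2-SVP, in electronic energy, the SMD (solvation model based on density) continuum model of acetonitrile in place of the gas phase moves the barrier, counted from the minimum at the reactant end of the path, by 0.5 kcal/mol: the two values count as about the same.

Where does the step end? The calculation gives a -24.8 kcal/mol reaction energy between the minima at the two ends of the path, in electronic energy at ωB97M-V/def2-TZVP//B3LYP-D3(BJ)/def2-SVP in the gas phase.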